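`C1CO[B:6]([CH2:8][CH:3]=[CH2:4])O1.FC(F)(F)[CH:2]=[O:1]`

Student: What happens to the bonds when the allyl group on boron meets this aldehyde?

Tutor: Begin with the ring of six reacting atoms, which are in turn B6, C8, C3, C4, C2 and O1, in the reaction as drawn: `C1CO[B:6]([CH2:8][CH:3]=[CH2:4])O1.FC(F)(F)[CH:2]=[O:1]>>FC(F)(F)[C@H:2]([CH2:4][CH:3]=[CH2:8])[O:1][B:6]1OCCO1`. As drawn, from left to right, this step is an allylboration of an aldehyde. The left side holds two molecules. The first, `[CH2:4]=[CH:3][CH2:8][B:6]1OCCO1`, is a boron compound in which B6 belongs to a five-membered ring with two oxygen atoms and two methylene carbons, and the allyl group is bonded to B6 through its methylene carbon C8. The double bond of that allyl group joins C3 to the terminal methylene carbon C4. The second molecule, `[O:1]=[CH:2]C(F)(F)F`, is the aldehyde: C2 is double-bonded to O1 and bears the trifluoromethyl group and one hydrogen. The right side holds one molecule, `[CH2:8]=[CH:3][CH2:4][C@H:2]([O:1][B:6]1OCCO1)C(F)(F)F`. Two bonds are new there. C4-C2 forms, joining the terminal methylene carbon of the allyl group to the aldehyde carbon. B6-O1 forms, and B6 then carries three oxygen atoms. One bond is gone: C8-B6 breaks. C3-C8 rises to a double bond, which makes C8 the new terminal methylene carbon, and C4-C3 drops to a single bond. O1-C2 drops to a single bond as well. C2 is drawn in the product as a stereocentre of one defined configuration.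

A reaction energy here is the product side's energy less the reactant side's, taken between the separate, relaxed molecules of the two sides; in this class two molecules become one; everything here is at B3LYP-D3(BJ)/def2-SVP in the gas phase, the geometries and harmonic frequencies too. The correction of this step is +4.1 kcal/mol: its reaction energy is -53.6 kcal/mol in electronic energy and -49.5 kcal/mol with zero-point energy. Zero-point energy is what vibrations hold even at absolute zero; one molecule made from two has more vibrations than the two had together. Leaving the class aside and counting all 22,029 computed steps in which two molecules become one, none larger than 28 non-hydrogen atoms, the median correction is +4.5 kcal/mol, four in five from +3.4 kcal/mol to +5.6 kcal/mol; without a class to go by, the estimate is the electronic reaction energy plus 4.5 kcal/mol, give or take 1.1 kcal/mol. That count is mostly of cycloadditions, though, and a whole class of any kind can lie outside its margin. Narrowed to this class (98 counted steps) the median correction is +4.0 kcal/mol and four in five fall between +3.3 kcal/mol and +4.6 kcal/mol; the step told here stands inside that range. The finer rule puts the reaction energy with zero-point energy of a further step of the class at its electronic reaction energy plus 4.0 kcal/mol, margin 0.7 kcal/mol (how far that range reaches from its median); such a margin covers the correction alone and says nothing of how accurate either reaction energy is. The coarser rule, worked on this step, gives -49.1 kcal/mol where the calculation has -49.5 kcal/mol: 0.4 kcal/mol apart, inside the coarser rule's margin of 1.1 kcal/mol. With the class known, -53.6 kcal/mol plus 4.0 kcal/mol comes to -49.6 kcal/mol, which leaves 0.1 kcal/mol to the computed -49.5 kcal/mol, inside the class's margin of 0.7 kcal/mol; the nearer estimate is the class's.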